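In `O=S(=O)(c1ccccc1)[C:1]([CH:9]=[CH2:4])=[CH2:5].FC(F)[CH:3]=[O:2]>>O=S(=O)(c1ccccc1)[C:1]1=[CH:9][CH2:4][O:2][C@H:3](C(F)F)[CH2:5]1` two bonds have to be made, C5-C3 and C4-O2. C5-C1 drops to a single bond, C9-C4 drops to a single bond, C3-O2 drops to a single bond, and C1-C9 rises to a double bond. On the one side, C3 is the aldehyde carbon, O2 is its oxygen, and C3 bears the difluoromethyl group. On the other side, C5 and C4 are the two methylene ends of the chain C5, C1, C9, C4, and C1 bears the phenylsulfonyl group. The product contains a six-membered ring of C1, C9, C4, O2, C3 and C5, with the phenylsulfonyl group on C1 and the difluoromethyl group on C3.

As drawn, from left to right, this step is a hetero-Diels-Alder reaction of a diene with a heterodienophile.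

The saddle point of this step and the minima on both sides were optimised at B3LYP-D3(BJ)/def2-SVP in gas phase. At the saddle point the reacting atoms form a ring of six atoms, and the arrangement is endo, with the difluoromethyl group as the reference group. A barrier always belongs to a level, and every other level here is a single point on those geometries. How high does the saddle point stand over the separated molecules at the geometry's own level? What does each further level give for that barrier, and what for the reaction energy? By how much does each barrier differ from the one at the geometry's own level?

The level is B3LYP-D3(BJ)/def2-SVP in the gas phase, the energies are given in electronic energy and a barrier is counted from the separated molecules, unless something else is named. The calculation arrives at a barrier of 10.9 kcal/mol at B3LYP-D3(BJ)/def2-SVP in the gas phase, in electronic energy, above the separated molecules. Across the whole step it has a reaction energy of -38.3 kcal/mol at B3LYP-D3(BJ)/def2-SVP in the gas phase, in electronic energy, between the separate, relaxed molecules of the two sides.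

Now the single points, taken one at a time. The opening single point comes out with a barrier of 18.6 kcal/mol at B3LYP/6-31G(d)//B3LYP-D3(BJ)/def2-SVP in the gas phase, in electronic energy, above the separated molecules. In electronic energy in the gas phase, the change from B3LYP-D3(BJ)/def2-SVP to B3LYP/6-31G(d)//B3LYP-D3(BJ)/def2-SVP raises the barrier, counted from the separated molecules, by 7.7 kcal/mol. For the whole step, this single point gives a reaction energy of -33.4 kcal/mol at B3LYP/6-31G(d)//B3LYP-D3(BJ)/def2-SVP in the gas phase, in electronic energy, between the separate, relaxed molecules of the two sides.

The next single point keeps that basis set under another functional. This one yields a barrier of 14.5 kcal/mol at M06-2X/6-31G(d)//B3LYP-D3(BJ)/def2-SVP in the gas phase, in electronic energy, above the separated molecules. In electronic energy in the gas phase, the change from B3LYP-D3(BJ)/def2-SVP to M06-2X/6-31G(d)//B3LYP-D3(BJ)/def2-SVP raises the barrier, counted from the separated molecules, by 3.6 kcal/mol. Its figure for the whole step is a reaction energy of -45.0 kcal/mol at M06-2X/6-31G(d)//B3LYP-D3(BJ)/def2-SVP in the gas phase, in electronic energy, between the separate, relaxed molecules of the two sides.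

The last single point in the series changes both the functional and the basis set. Here the calculation reaches a barrier of 18.2 kcal/mol at ωB97X-D/6-311+G(d,p)//B3LYP-D3(BJ)/def2-SVP in the gas phase, in electronic energy, above the separated molecules. In electronic energy in the gas phase, the change from B3LYP-D3(BJ)/def2-SVP to ωB97X-D/6-311+G(d,p)//B3LYP-D3(BJ)/def2-SVP raises the barrier, counted from the separated molecules, by 7.3 kcal/mol. The whole step then comes to a reaction energy of -38.3 kcal/mol at ωB97X-D/6-311+G(d,p)//B3LYP-D3(BJ)/def2-SVP in the gas phase, in electronic energy, between the separate, relaxed molecules of the two sides.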